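`O=[S@@:2](c1ccco1)[O:1][CH2:7][CH:5]=[CH2:8]`

Notes on one step, worked from the drawing. S2 carries three groups: a furan ring, bound through the ring carbon next to the ring oxygen; an unlabelled oxygen drawn double; and O1, drawn single. O1 carries the allyl chain: C7 is the methylene carbon bound to O1, C5 is the inner carbon of the chain, and C8 is the terminal methylene carbon, with C5 and C8 sharing the double bond.

The step as drawn: `O=[S@@:2](c1ccco1)[O:1][CH2:7][CH:5]=[CH2:8]>>O=[S@:2](c1ccco1)([CH2:8][CH:5]=[CH2:7])=[O:1]`.

The step drawn here, read from left to right, is a [2,3] rearrangement of an allyl sulfinate to an allyl sulfone.

Reading the two sides against each other, C8-S2 forms and C7-O1 breaks. The chain is now bound to S2 through C8, and C7 is the terminal methylene carbon. C8-C5 drops to a single bond, C5-C7 rises to a double bond, and O1-S2 rises to a double bond, which leaves S2 with two oxygens drawn double. The furan ring is drawn alike on both sides. At the transition state the reacting atoms form a ring of five atoms: S2, O1, C7, C5 and C8.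

For what comes, unless something else is named, an energy here is an electronic energy at B3LYP-D3(BJ)/def2-SVP in the gas phase, and a barrier is counted from the minimum at the reactant end of the path. Likewise, the charges are IAO charges and the bond orders are of Wiberg's kind, in the IAO basis.

The two bonds to watch along the path are C8-S2 and C7-O1. At 2% of the stretch of the path in which the bonds change the electronic energy at B3LYP-D3(BJ)/def2-SVP in the gas phase is 18.6 kcal/mol above the minimum at the reactant end of the path, with C8-S2 at 2.70 Å (bond order 0.04), C7-O1 at 1.53 Å (0.87).

Do C7-O1 and C8-S2 change together or one after the other? Along the path C7-O1 changes before C8-S2. Where does each bond reach half of its change? C7-O1 reaches half of its change at 30% of the stretch of the path in which the bonds change, and C8-S2 reaches half of its change at 55% of that stretch. The path runs in one stage.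

Where does the transition state lie? The transition state lies at 36% of the stretch of the path in which the bonds change. How far have the two bonds come there, by bond order? The two forming and breaking bonds have made 45% of their change in bond order at the transition state, on average: by that measure (under 40% early, over 60% late) it is central; where it lies on the way, in per cent of the stretch, is another measure. Which of the two has come further at that point? At the transition state, C7-O1 is further along than C8-S2.

How high is the barrier? The calculation gives a 34.8 kcal/mol barrier in electronic energy above the minimum at the reactant end of the path at B3LYP-D3(BJ)/def2-SVP in the gas phase. Beside it stands a 35.4 kcal/mol barrier in electronic energy above the minimum at the reactant end of the path at ωB97M-V/def2-TZVP//B3LYP-D3(BJ)/def2-SVP in the gas phase.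

For the lengths and bond orders at the saddle point, look again at C8-S2 and C7-O1. At 36% of the stretch of the path in which the bonds change the electronic energy at B3LYP-D3(BJ)/def2-SVP in the gas phase is 34.8 kcal/mol above the minimum at the reactant end of the path, with C8-S2 at 2.53 Å (bond order 0.22), C7-O1 at 2.03 Å (0.38).

The point at 36% of that stretch is not the path's end: its energy stands 32.0 kcal/mol above the minimum at the product end of the path. The step has a reaction energy of 2.8 kcal/mol in electronic energy between the minima at the two ends of the path at B3LYP-D3(BJ)/def2-SVP in the gas phase. The def2-SVP basis is too small for the bonds of oxidised sulfur. B3LYP-D3(BJ)/def2-SVP puts this step's reaction energy too high: on the same geometries ωB97M-V/def2-TZVP gives -11.8 kcal/mol. In electronic energy the step is therefore downhill, not uphill.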